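In `CC[SiH2:5][CH2:2]/[CH:1]=[CH:8]/C>>CC[SiH2:5][C@H:8](C)[CH:1]=[CH2:2]`, the silicon atom Si5 carries an ethyl group and two hydrogens besides its bond to C2. The step drawn here, read from left to right, is a 1,3-silyl shift of an allylsilane.

C2 is a methylene group, bonded to Si5 on one side and to C1 on the other. C1 bears one hydrogen and is doubly bonded to C8. C8 bears one hydrogen and a methyl group. The double bond is drawn trans, with C2 and the methyl group on opposite sides of C1-C8. The reactant as drawn is an open chain and holds no stereocentre.

Four atoms take part in the bond changes: Si5, C2, C1 and C8. The ethyl group and the two hydrogens stay on Si5, and the methyl group stays on C8. No atom or group enters or leaves, so reactant and product are isomers. Si5-C2 breaks and Si5-C8 forms, which places silicon at the opposite end of the three-carbon unit. In the same step, C2-C1 rises to a double bond and C1-C8 drops to a single bond.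

New in the product are the bond from silicon to C8 and a terminal double bond between C1 and C2. C2 is now a methylene end with no bond to silicon, and C1 still bears its one hydrogen. C8 is now a stereocentre, drawn as one configuration, and bears Si5, the methyl group, C1 and one hydrogen.

The geometries come from B3LYP-D3(BJ)/def2-SVP; the barriers, electronic energies in the gas phase, count from the reactant at its lowest located minimum. The barrier of this step: 52.4 kcal/mol at B3LYP-D3(BJ)/def2-SVP; 49.9 kcal/mol at ωB97M-V/def2-TZVP; the move, -2.5 kcal/mol. That move has a median of -1.5 kcal/mol in its class (138 steps computed alike) and runs from -2.7 kcal/mol to 0.0 kcal/mol in eight of ten: this step lies inside that span. For a next step of this class computed alike: add the class's median to the barrier at B3LYP-D3(BJ)/def2-SVP and allow for 1.5 kcal/mol: in eight of ten or more of these steps the sum lay that near the barrier at ωB97M-V/def2-TZVP. For this step too the sum came within the allowance: 50.9 kcal/mol, 1.0 kcal/mol from its barrier at ωB97M-V/def2-TZVP; taken as it is, the barrier at B3LYP-D3(BJ)/def2-SVP misses that at ωB97M-V/def2-TZVP by 2.5 kcal/mol; this step is one of the 138 steps counted.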